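I start with what is drawn. The diene is `F/[CH:8]=[CH:4]/[CH:2]=[CH2:5]`: a fluorine sits on C8, and the other end, C5, is an unsubstituted methylene end. The aldehyde is `N#Cc1cccc([CH:1]=[O:7])c1` in one member and `FC(F)[CH:1]=[O:7]` in the other. For the 3-cyanophenyl member the reaction reads `F/[CH:8]=[CH:4]/[CH:2]=[CH2:5].N#Cc1cccc([CH:1]=[O:7])c1>>N#Cc1cccc([C@H:1]2[CH2:5][CH:2]=[CH:4][C@H:8](F)[O:7]2)c1`. For the difluoromethyl member it reads `F/[CH:8]=[CH:4]/[CH:2]=[CH2:5].FC(F)[CH:1]=[O:7]>>FC(F)[C@H:1]1[CH2:5][CH:2]=[CH:4][C@H:8](F)[O:7]1`. I count two bonds forming: C5-C1 and C8-O7. They close a ring of six atoms. C1-O7, C5-C2 and C4-C8 each drop to a single bond, and C2-C4 rises to a double bond.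

What is changed? Only the group on C1. C1 gains a bond, so the change sits directly on a reacting atom. Everything else in the two drawings is identical.

The forecaster reasoned that the electrophilicity of the carbonyl would govern this addition. The forecaster argued that the difluoromethyl group would pull on C1 by induction. That pull would meet no conjugation to relieve it. The forecaster thought the 3-cyanophenyl ring would conjugate with the carbonyl and stabilise the starting aldehyde. Its cyano group was thought to reach the carbonyl only by induction. The conjugation would be largely lost as C1 rehybridised. The forecaster expected the difluoromethyl member to have the lower barrier, and it guessed a size for the gap.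

What follows is electronic energy at ωB97M-V/def2-TZVP on geometries from B3LYP-D3(BJ)/def2-SVP in the gas phase, with each barrier counted from the separated molecules, wherever nothing else is named. The members are compared by their exo transition states, and the endo ones are left out. The blind forecast that the difluoromethyl member would have the lower barrier holds: the barrier in electronic energy above the separated molecules at ωB97M-V/def2-TZVP//B3LYP-D3(BJ)/def2-SVP in the gas phase for the 3-cyanophenyl member, 22.6 kcal/mol, is higher than that for the difluoromethyl member, 16.5 kcal/mol. On the size of the gap, the blind forecast of 3.0 kcal/mol for the gap by which the difluoromethyl member would lie below the other, both barriers taken in electronic energy above the separated molecules at ωB97M-V/def2-TZVP//B3LYP-D3(BJ)/def2-SVP in the gas phase, came out 3.1 kcal/mol too small. Between the two members, the barrier in electronic energy above the separated molecules at ωB97M-V/def2-TZVP//B3LYP-D3(BJ)/def2-SVP in the gas phase of the difluoromethyl member lies 6.1 kcal/mol below that of the 3-cyanophenyl member.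

Now I look inside each transition state. Bond orders are Wiberg bond orders in the IAO basis and charges are IAO charges, at B3LYP-D3(BJ)/def2-SVP. The transition state is early in both members. The two members are about the same in the mean share of their change in bond order that the two forming bonds have made, the charge on C5, the charge on C8 and the charge on O7, all at the transition state.

The group sits on C1. The bond I ask about next is C5-C1, the new bond at that carbon. C5-C1 is further along than C8-O7 at the transition state of the difluoromethyl member.

How evenly do the two forming bonds change? The synchronicity at the transition state of the difluoromethyl member, 0.77, is smaller than that at the transition state of the 3-cyanophenyl member, 0.89.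

I check the carbon that carries the group. The 3-cyanophenyl member shows a charge of 0.15 e on C1 at the transition state of the 3-cyanophenyl member, and the difluoromethyl member shows a charge of 0.13 e on C1 at the transition state of the difluoromethyl member.

Where does the step end? The reaction energy in electronic energy between the separate, relaxed molecules of the two sides at ωB97M-V/def2-TZVP//B3LYP-D3(BJ)/def2-SVP in the gas phase for the 3-cyanophenyl member, -34.2 kcal/mol, is higher than that for the difluoromethyl member, -42.8 kcal/mol.

One more pair of barriers remains. The barrier in electronic energy above the separated molecules at B3LYP-D3(BJ)/def2-SVP in the gas phase for the difluoromethyl member, 9.9 kcal/mol, is lower than that for the 3-cyanophenyl member, 17.7 kcal/mol.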